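The bonds to make in `C[Si](C)(C)[c:9]1[cH:6][cH:8]oc(=O)[cH:4]1.FC(F)[C:1]#[CH:3]>>C[Si](C)(C)[C:9]1=[CH:6][C@H:8]2OC(=O)[C@@H:4]1[CH:3]=[C:1]2C(F)F` are C4-C3 and C8-C1. Both are new carbon-carbon bonds, and the drawing shows nothing that breaks outright. The others shift around them: C4-C9 and C6-C8 each drop to a single bond, C9-C6 rises to a double bond, and the triple bond C3-C1 drops to a double bond. Reading the labels, C3 is the alkyne end that carries hydrogen, and C1 is the end that carries the difluoromethyl group. C8 is bonded to the ring oxygen, C4 is bonded to the carbonyl carbon, and the trimethylsilyl group stands on C9. The product keeps the ring oxygen and the carbonyl carbon as a bridge between C8 and C4. The product also has a new six-membered carbon ring.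

The step drawn here, read from left to right, is a Diels-Alder reaction of a 2-pyrone with an alkyne.

Before I plan around this step, I want to know how high it is. Which number do I quote as the barrier, when one saddle point can be given several ways? And how far does that number move when the level of theory or the solvent model changes?

To talk numbers at all I need a convention: unless something else is named, an energy here is an electronic energy at ωB97M-V/def2-TZVP on geometries from B3LYP-D3(BJ)/def2-SVP in the gas phase, and a barrier is counted from the separated molecules. On that footing the calculation puts the step at a barrier in electronic energy above the separated molecules at ωB97M-V/def2-TZVP//B3LYP-D3(BJ)/def2-SVP in the gas phase that comes to 18.8 kcal/mol.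

Now the same structures, taken through other levels. On the geometries optimised at B3LYP-D3(BJ)/def2-SVP, the saddle point's and those of the minima on both sides, the barrier in electronic energy above the separated molecules in the gas phase comes to 14.3 kcal/mol at B3LYP-D3(BJ)/def2-SVP, 17.3 kcal/mol at M06-2X/6-311+G(d,p), 19.2 kcal/mol at M06-2X/def2-TZVP, 21.7 kcal/mol at ωB97X-D/def2-TZVP and 18.8 kcal/mol at ωB97M-V/def2-TZVP.

Each of those can be read against the level that built the geometries. In the first comparison, going from B3LYP-D3(BJ)/def2-SVP to M06-2X/6-311+G(d,p)//B3LYP-D3(BJ)/def2-SVP, in electronic energy in the gas phase, raises the barrier, counted from the separated molecules, by 3.0 kcal/mol. Then going from B3LYP-D3(BJ)/def2-SVP to M06-2X/def2-TZVP//B3LYP-D3(BJ)/def2-SVP, in electronic energy in the gas phase, raises the barrier, counted from the separated molecules, by 4.9 kcal/mol. The third comparison is the one with the other functional, where going from B3LYP-D3(BJ)/def2-SVP to ωB97X-D/def2-TZVP//B3LYP-D3(BJ)/def2-SVP, in electronic energy in the gas phase, raises the barrier, counted from the separated molecules, by 7.4 kcal/mol.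

Solvent comes last, with two continuum models for each of two solvents. Taking them in turn, going from the gas phase to a conductor-like polarizable continuum model of acetonitrile at B3LYP-D3(BJ)/def2-SVP, in electronic energy, raises the barrier, counted from the separated molecules, by 1.4 kcal/mol. Next, going from the gas phase to the SMD (solvation model based on density) continuum model of acetonitrile at B3LYP-D3(BJ)/def2-SVP, in electronic energy, moves the barrier, counted from the separated molecules, by 0.4 kcal/mol, which counts as about the same. For the other solvent, going from the gas phase to a conductor-like polarizable continuum model of toluene at B3LYP-D3(BJ)/def2-SVP, in electronic energy, moves the barrier, counted from the separated molecules, by 0.7 kcal/mol, which counts as about the same. In the last of these, going from the gas phase to the SMD (solvation model based on density) continuum model of toluene at B3LYP-D3(BJ)/def2-SVP, in electronic energy, moves the barrier, counted from the separated molecules, by 0.2 kcal/mol, which counts as about the same.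

That leaves the far end of the path, where the bridged product stands.

The step shows a reaction energy of -37.5 kcal/mol in electronic energy between the minima at the two ends of the path at B3LYP-D3(BJ)/def2-SVP in the gas phase.

It also shows a reaction energy of -41.1 kcal/mol in electronic energy between the minima at the two ends of the path at ωB97M-V/def2-TZVP//B3LYP-D3(BJ)/def2-SVP in the gas phase.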